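`N#CC[N:7]=[N+:9]=[N-:2].C[C:5]#[C:4]c1cc(F)cc(F)c1`

Start with what sits on the atoms that will react. In the azide, a cyanomethyl group sits on N7, N9 stands in the middle of the nitrogen chain, and N2 is the bare end. In the alkyne, a methyl group sits on C5 and a phenyl ring carrying two fluorine atoms sits on C4. Neither alkyne carbon has a hydrogen on it. The step as drawn is `N#CC[N:7]=[N+:9]=[N-:2].C[C:5]#[C:4]c1cc(F)cc(F)c1>>C[c:5]1[n:2][n:9][n:7](CC#N)[c:4]1-c1cc(F)cc(F)c1`.

The step drawn here, read from left to right, is a 1,3-dipolar cycloaddition of an azide to an alkyne.

The new bonds are N7-C4 and N2-C5. The product ring has five atoms, three nitrogens and two carbons. In that ring, the aryl group ends up on the carbon next to the nitrogen that bears the cyanomethyl group.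

What would a chemist guess from these drawings alone? The forecaster reasoned that a substituent on each alkyne carbon would get in the way of the incoming azide. It reasoned that bending the conjugated alkyne at both carbons would be costly. The forecaster concluded that the barrier would stand above that of a simple terminal alkyne. The forecaster expected a strongly negative reaction energy, since two pi bonds would be traded for two sigma bonds and an aromatic ring would form. It thought the substituents would trim that gain a little.

Now for the height of the climb. Unless something else is named, an energy here is an electronic energy at ωB97M-V/def2-TZVP on geometries from B3LYP-D3(BJ)/def2-SVP in the gas phase and a barrier is counted from the complex of the two partners. The saddle point and the minima beside it were each taken through several levels, and on the geometries optimised at B3LYP-D3(BJ)/def2-SVP, the saddle point's and those of the minima on both sides, the barrier in electronic energy above the complex of the two partners in the gas phase comes to 21.3 kcal/mol at B3LYP-D3(BJ)/def2-SVP, 20.8 kcal/mol at PBE0-D3(BJ)/def2-SVP, 22.2 kcal/mol at PBE0-D3(BJ)/def2-TZVP, 24.7 kcal/mol at ωB97X-D/def2-SVP and 24.8 kcal/mol at ωB97M-V/def2-TZVP.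

Concerning the barrier, the blind forecast of 25.0 kcal/mol for the barrier in electronic energy above the complex of the two partners at ωB97M-V/def2-TZVP//B3LYP-D3(BJ)/def2-SVP in the gas phase proved 0.2 kcal/mol too high, which counts as a hit.

Each of the other levels can be set against the level of the geometries. Take the first pair: in electronic energy in the gas phase, the change from B3LYP-D3(BJ)/def2-SVP to PBE0-D3(BJ)/def2-SVP//B3LYP-D3(BJ)/def2-SVP moves the barrier, counted from the complex of the two partners, by 0.5 kcal/mol: the two values count as about the same. The larger basis set comes next, and in electronic energy in the gas phase, the change from B3LYP-D3(BJ)/def2-SVP to PBE0-D3(BJ)/def2-TZVP//B3LYP-D3(BJ)/def2-SVP moves the barrier, counted from the complex of the two partners, by 0.9 kcal/mol: the two values count as about the same. For the third functional, in electronic energy in the gas phase, the change from B3LYP-D3(BJ)/def2-SVP to ωB97X-D/def2-SVP//B3LYP-D3(BJ)/def2-SVP raises the barrier, counted from the complex of the two partners, by 3.4 kcal/mol.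

What does a surrounding solvent do to the climb? Four continuum treatments answer that, two for each solvent. With acetonitrile, at B3LYP-D3(BJ)/def2-SVP, in electronic energy, a conductor-like polarizable continuum model of acetonitrile in place of the gas phase moves the barrier, counted from the complex of the two partners, by 0.5 kcal/mol: the two values count as about the same. The second acetonitrile treatment gives this: at B3LYP-D3(BJ)/def2-SVP, in electronic energy, the SMD (solvation model based on density) continuum model of acetonitrile in place of the gas phase moves the barrier, counted from the complex of the two partners, by 0.3 kcal/mol: the two values count as about the same. Turning to toluene, at B3LYP-D3(BJ)/def2-SVP, in electronic energy, a conductor-like polarizable continuum model of toluene in place of the gas phase moves the barrier, counted from the complex of the two partners, by 0.3 kcal/mol: the two values count as about the same. For the second toluene treatment, at B3LYP-D3(BJ)/def2-SVP, in electronic energy, the SMD (solvation model based on density) continuum model of toluene in place of the gas phase moves the barrier, counted from the complex of the two partners, by 0.3 kcal/mol: the two values count as about the same.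

That leaves the far side of the saddle point, where the finished ring lies.

The geometry level finds a reaction energy of -63.3 kcal/mol at B3LYP-D3(BJ)/def2-SVP in the gas phase, in electronic energy, between the minima at the two ends of the path.

The step ends with a reaction energy of -65.5 kcal/mol at ωB97M-V/def2-TZVP//B3LYP-D3(BJ)/def2-SVP in the gas phase, in electronic energy, between the minima at the two ends of the path.

The blind forecast of -55.0 kcal/mol for the reaction energy in electronic energy between the minima at the two ends of the path at ωB97M-V/def2-TZVP//B3LYP-D3(BJ)/def2-SVP in the gas phase proved 10.5 kcal/mol too high.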